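The bonds to be made, and those to be given up, can be read by their atom labels from this drawing: `Fc1cccc([C:9]#[N+:6][O-:3])c1.C[C:8]#[C:1]Br>>C[c:8]1[c:9](-c2cccc(F)c2)[n:6][o:3][c:1]1Br`. The step drawn here, read from left to right, is a 1,3-dipolar cycloaddition of a nitrile oxide to an alkyne.

Two molecules stand on the left. One is the nitrile oxide `[O-:3][N+:6]#[C:9]c1cccc(F)c1`, whose reacting part is the chain of three atoms C9, N6 and O3, with a triple bond between C9 and N6, a formal plus charge on N6 and a formal minus charge on O3. The other is the alkyne `C[C:8]#[C:1]Br`, whose triple bond runs between C8 and C1. One molecule stands on the right: `C[c:8]1[c:9](-c2cccc(F)c2)[n:6][o:3][c:1]1Br`, a neutral five-membered ring made up of C8, C9, N6, O3 and C1.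

Two new bonds have to be made. C9-C8 forms between the carbon of the nitrile oxide and the alkyne carbon that carries the methyl group. O3-C1 forms between the oxygen and the alkyne carbon that carries the bromine. C9-N6 is drawn as a triple bond on the left and a double bond in the ring. C8-C1 is drawn the same way, triple on the left and double in the ring. As drawn, no pair of bonded atoms comes apart, and the product carries no formal charges. C9 bears a benzene ring with a fluorine meta to it.

For both reaction energies the reactant side's energy is taken off the product side's: a difference between the separate, relaxed molecules of the two sides; throughout this class two molecules become one; a single level serves throughout, B3LYP-D3(BJ)/def2-SVP in the gas phase, for geometries and harmonic frequencies too. This step's reaction energy: -80.5 kcal/mol in electronic energy, -76.3 kcal/mol with zero-point energy; the correction is +4.2 kcal/mol. Every vibration keeps some energy even at absolute zero, its zero-point energy; one molecule made from two has more vibrations than the two had together. Whatever the class, over 22,029 computed steps in which two molecules become one, the largest with 28 non-hydrogen atoms, the median of the corrections is +4.5 kcal/mol and four in five fall between +3.4 kcal/mol and +5.6 kcal/mol; a step of an unknown class can go by this: add 4.5 kcal/mol to its electronic reaction energy, give or take 1.1 kcal/mol. That margin comes from the classes counted, most of them cycloadditions, and holds less often outside them. For the 231 steps counted in this class alone the correction has a median of +4.7 kcal/mol and spans +3.9 kcal/mol to +5.1 kcal/mol in four cases of five; this step's own correction lies inside that range. The finer rule puts the reaction energy with zero-point energy of a further step of the class at its electronic reaction energy plus 4.7 kcal/mol, margin 0.8 kcal/mol (how far that range reaches from its median); both margins are on the correction between the two kinds of energy, neither on the level's own error. On this step, by the count of molecules alone, -80.5 kcal/mol plus 4.5 kcal/mol gives -76.0 kcal/mol, 0.3 kcal/mol from the computed -76.3 kcal/mol: inside the count's margin of 1.1 kcal/mol. The class's rule, worked likewise: -80.5 kcal/mol plus 4.7 kcal/mol gives -75.8 kcal/mol, 0.5 kcal/mol from the computed -76.3 kcal/mol, inside the class's margin of 0.8 kcal/mol; here the coarser rule comes nearer.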